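At the reactant end of the path two separate molecules lie side by side in a complex, and every bond is still as drawn. One is the azide `CC[N:5]=[N+:3]=[N-:9]`, an ethyl group on N5, with N3 in the middle of the chain of three nitrogen atoms and N9 at its open end. The other is the alkyne `COC(=O)[C:4]#[C:8]C(F)(F)F`, in which C4 carries the methyl ester group and C8 carries the trifluoromethyl group. The product `CC[n:5]1[n:3][n:9][c:8](C(F)(F)F)[c:4]1C(=O)OC` is a five-membered ring made of the three nitrogen atoms and the two alkyne carbons.

Reading reactants against product gives the list of changes. N5-C4 forms, and this places the ethyl-bearing nitrogen next to the ester-bearing carbon. N9-C8 forms, and this joins the terminal nitrogen to the carbon with the trifluoromethyl group. The three remaining links of the reacting atoms, between the nitrogen atoms and between the alkyne carbons, stay in place as ring bonds of the product.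

The drawings leave three matters open. Where on the path does the transition state lie, and how high is it? How long are the two new bonds there? Do the two ring-closing bonds change together or one after the other?

Some conventions are needed for what comes next. For the energies, the level is B3LYP-D3(BJ)/def2-SVP in the gas phase and the energies are given in electronic energy, unless something else is named; a barrier is counted from the complex of the two partners. For the bonds, bond orders are Wiberg bond orders in the IAO basis.

The place to look at on the climb is the top, and what matters there is the pair of gaps between the ends of the azide and the two alkyne carbons. On the position of that top, the transition state comes at 33% of the stretch of the path in which the bonds change. The structure at that place can be described by its two contacts: 33% into the stretch of the path in which the bonds change, the electronic energy at B3LYP-D3(BJ)/def2-SVP in the gas phase stands at 15.4 kcal/mol above the complex of the two partners; N5-C4 is 2.18 Å long (bond order 0.27), N9-C8 is 2.17 Å long (0.29).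

For the height of the climb, the calculation puts it at a 15.4 kcal/mol barrier in electronic energy above the complex of the two partners at B3LYP-D3(BJ)/def2-SVP in the gas phase. A single-point energy on the same geometries yields an 18.2 kcal/mol barrier in electronic energy above the complex of the two partners at ωB97M-V/def2-TZVP//B3LYP-D3(BJ)/def2-SVP in the gas phase. These two values are what this case offers on the barrier; nothing is claimed on which of them stands closer to the truth.

Past the top, the thing to watch is again the same two contacts, now at the far end of the stretch, where the ring of the product is the structure to hold them against. In the calculation, 99% into the stretch of the path in which the bonds change, the electronic energy at B3LYP-D3(BJ)/def2-SVP in the gas phase stands at 50.6 kcal/mol below the complex of the two partners; N5-C4 is 1.43 Å long (bond order 1.20), N9-C8 is 1.39 Å long (1.29).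

One question remains open, the one on the sequence of the two ring-closing bonds. It concerns their whole course along the stretch and not a single point of it. On that course the analysis of the bond orders is plain: along the path N5-C4 and N9-C8 change together.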